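`COC(OC)[C:6]([N-:5][N+:4]#[C:1]C)=[C:3](C)[CH3:10]`

Start with the groups on the drawing: the nitrile carbon C1 carries a methyl group, C3 carries two methyl groups, one of them C10, and C6, the vinyl carbon on N5, carries a dimethoxymethyl group. The step as drawn is `COC(OC)[C:6]([N-:5][N+:4]#[C:1]C)=[C:3](C)[CH3:10]>>COC(OC)/[C:6](=[N:5]/[N:4]=[CH:1]/C)[C:3](C)=[CH2:10]`.

The step drawn here, read from left to right, is a [1,6] shift of hydrogen from a methyl group, cis to the dipole on the far carbon of the vinyl group, to the nitrile carbon of an N-vinyl nitrile imine, giving an azine. This shift is one of two rival steps of this nitrile imine, and this calculation does not show it to beat the other, ring closure to a 4H-pyrazole.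

Left side: one molecule, neutral overall, with formal charges on two neighbouring atoms, plus on N4 and minus on N5. N4 is triple-bonded to C1, and C3 is double-bonded to C6. Right side: one molecule again, an isomer of the left side, with no formal charges anywhere. Walking the chain C10, C3, C6, N5, N4, C1 gives six atoms, and H10 starts on one end of that chain and finishes on the other. H10-C1 is the new bond; H10-C10 is the one that is gone. C10-C3 rises to a double bond, which makes C10 a methylene end. C3-C6 drops to a single bond. C6-N5 rises to a double bond. N4-C1 is drawn triple on the left and double on the right. On the right side, C1 carries the former H10 beside its methyl group, and the group on C6 that holds C3 and C10 is now an isopropenyl group.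

For both reaction energies the reactant side's energy is taken off the product side's: a difference between the reactant and the product, each at its lowest located minimum; energies, geometries and harmonic frequencies alike come from B3LYP-D3(BJ)/def2-SVP, gas phase; the class is one in which one molecule becomes another. The electronic reaction energy of this step, -20.1 kcal/mol, becomes -19.4 kcal/mol with zero-point energy: the correction amounts to +0.7 kcal/mol. The correction is a change in zero-point energy, the energy that every vibration keeps even at absolute zero: no molecule is gained or lost here, so the correction reflects stiffer or softer vibrations, not more or fewer of them. Leaving the class aside and counting all 17,607 computed steps in which one molecule becomes another, none larger than 26 non-hydrogen atoms, the correction has a median of 0.0 kcal/mol, and four in five lie between -0.9 kcal/mol and +1.9 kcal/mol; where no class is known, the rule by the count of molecules adds nothing to the electronic reaction energy; keep a margin of 1.9 kcal/mol. Narrowed to this class (99 counted steps) the median correction is +0.7 kcal/mol and four in five fall between +0.3 kcal/mol and +1.0 kcal/mol; the step told here stands inside that range. The class's own rule puts the reaction energy with zero-point energy of a further step of the class at its electronic reaction energy plus 0.7 kcal/mol, margin 0.4 kcal/mol, and at least four in five of the counted corrections lie that near the median; what the margin covers is the correction's spread, not the error of a reaction energy; the class's margin, 0.4 kcal/mol, is more than half of its median correction's 0.7 kcal/mol: the class's rule tells the sign of the correction rather than its size. Worked on this step, the rule by the count of molecules keeps -20.1 kcal/mol; the calculation has -19.4 kcal/mol; the two lie 0.7 kcal/mol apart, inside the count's margin of 1.9 kcal/mol. With the class's median, -20.1 kcal/mol plus 0.7 kcal/mol, the estimate for this step, -19.4 kcal/mol, meets the computed value to the tenth; here the class's rule comes nearer.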